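Which bonds have to be made and broken in `c1cc([CH2:3]/[CH:8]=[CH:5]\[CH:9]=[CH2:1])ccn1>>c1cc(/[CH:3]=[CH:8]\[CH:5]=[CH:9]/[CH3:1])ccn1`, and what does the barrier of this step come to?

The bond to be made is H3-C1 and the bond to be broken is H3-C3. The step drawn here, read from left to right, is a [1,5]-sigmatropic hydrogen shift.

The reactant is a pyridine that carries an open chain of five carbons on the ring carbon across from the nitrogen. The chain runs C3, C8, C5, C9, C1. C3 is the methylene carbon attached to the ring: it bears H3, a second hydrogen, the ring and C8. C8 and C5 share a double bond, drawn cis, with C3 and C9 on the same side of it. C5 and C9 are joined by a single bond, and C9 and C1 share the second double bond of the chain. C5, C8 and C9 each carry one hydrogen, and C1 is a methylene end with two hydrogens. C3 and C1 stand at the two ends of the chain, with three carbons between them, and H3 passes from the one end to the other. The six atoms of the pyridine ring are drawn the same on both sides.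

Alongside the two bonds to hydrogen, all four carbon-carbon bonds of the chain change. C3-C8 rises to a double bond. C8-C5 drops to a single bond. C5-C9 rises to a double bond. C9-C1 drops to a single bond.

New in the product are the H3-C1 bond, which makes C1 a methyl carbon, and two double bonds, both drawn cis; C3 now bears the ring, one hydrogen and its double bond to C8.

Gas phase, electronic energies, barriers from the reactant at its lowest located minimum; the geometries come from B3LYP-D3(BJ)/def2-SVP. Between B3LYP/def2-SVP and B3LYP-D3(BJ)/def2-SVP this step's barrier moves by -2.9 kcal/mol: from 36.0 kcal/mol to 33.1 kcal/mol. For that change the class's median is -1.2 kcal/mol over 502 steps computed alike; eight of ten lie between -2.9 kcal/mol and +0.6 kcal/mol; this step lies at the lower edge of that span. In eight of ten or more of these steps the class's median, added to the barrier at B3LYP/def2-SVP, gave the barrier at B3LYP-D3(BJ)/def2-SVP to within 1.8 kcal/mol: on a next step of the class computed alike allow for that much. Tried on this step: 34.8 kcal/mol expected, 33.1 kcal/mol found at B3LYP-D3(BJ)/def2-SVP: off by 1.7 kcal/mol, inside the allowance.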